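`[Rh+2:2]<-1<-2<-3<-4(<-[c]5(C)[c]4([c-]3(C)[c]2(C)[c]15C)C)([O:1]C(=[O:4])C)<-[n:6]1c(c(C#N)c(=O)n(C)c1SC)-c1occ[cH:5]1`

Both sides of this step keep the same core: Rh2 holds N6 of a pyrimidinone ring, and that ring keeps its cyano, methylthio and carbonyl groups, the methyl on its other nitrogen, and the furan on the carbon beside N6. Here is the step, drawn as a rhodium complex of that furyl pyrimidinone: `[Rh+2:2]<-1<-2<-3<-4(<-[c]5(C)[c]4([c-]3(C)[c]2(C)[c]15C)C)([O:1]C(=[O:4])C)<-[n:6]1c(c(C#N)c(=O)n(C)c1SC)-c1occ[cH:5]1>>[Rh+2:2]<-1<-2<-3<-45(<-[n:6]6c(SC)n(c(=O)c(c6-c6occ[c:5]65)C#N)C)(<-[O:1]=C(C)[OH:4])<-[c]5(C)[c]4(C)[c]1([c]3([c-]25C)C)C`.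

Behind structures and energies stands a neural network potential, OrbMol v2.

Start with the metal. In the starting complex Rh2 bears pentamethylcyclopentadienyl and acetate. O1 is the acetate oxygen attached to the metal, and O4 is its carbonyl partner, with no bond to Rh2. C5 is the furan carbon next to the carbon carrying the pyrimidinone, and it holds H5.

What happens here is a carbon-hydrogen cleavage at rhodium in which a bound carboxylate takes the hydrogen.

As drawn, Rh2-C5 and H5-O4 form, and C5-H5 breaks. At the end, a new ring runs through Rh2, N6 and C5, and the acetate has become acetic acid, still on Rh2 through O1.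

This is one step of the cycle, from a complex taken as already formed.

Opening the carboxylate chelate comes before this step and is not in the barrier.

Now the open questions. Does Rh2 reach C5 before H5 has left it? How far has H5 travelled toward O4 in the transition structure, and does it go there along a straight path? Does O1 keep its hold on Rh2 throughout? What happens to the angles around the metal?

Rh2-C5 moves from 2.70 Å through 2.22 Å at the transition state to 2.03 Å. C5-H5 is 1.08 Å in the first minimum and 1.33 Å in the transition state. At the transition state H5-O4 is 1.31 Å, in the second minimum 0.98 Å. The angle C5-H5-O4 is 168° in the transition structure. Rh2-O1 reads 2.12 Å at the transition state, against 2.06 Å in the first minimum and 2.19 Å in the second minimum. The angle O1-Rh2-C5 measures 98° at the transition state. The angle N6-Rh2-C5 is 78° in the transition state and 78° in the second minimum.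

Now the energies.

OrbMol v2 approximates ωB97M-V/def2-TZVPD, and a small network taught at that level on like steps corrected the electronic energies.

The whole is a singly charged cation, computed without a counterion.

Gas-phase electronic energy is meant, measured from the starting minimum.

The step asks for a climb of 10.2 kcal/mol to the saddle point.

A single initial conformer stands behind the barrier.

Counted from the start, the final form is 5.4 kcal/mol lower. Electronic energies contain no zero-point energy, while a hydrogen moves in this step.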